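Student: Can you walk me through this step? `CCOc1nc(S(=O)(=O)c2ccc(C)cc2)c[c:8]([O-:1])c1F.[CH3:5][Br:3]>>CCOc1nc(S(=O)(=O)c2ccc(C)cc2)c[c:8]([O:1][CH3:5])c1F.[Br-:3]`

Tutor: Begin with the drawn structures. O1 carries the formal negative charge, and it sits on C8 of a six-membered ring that holds one nitrogen. On one side of C8 stands the ring carbon bearing fluorine, and on the other a ring carbon bearing hydrogen. Elsewhere on the ring are an ethoxy group and a sulfonyl group with a methylphenyl ring on it. In the other molecule, C5 is a methyl carbon, bonded to three hydrogens and to Br3.

Now compare the two sides. O1-C5 forms and C5-Br3 breaks. In the product, O1 is bonded to both C8 and C5, and Br3 stands alone as bromide. The change drawn is a substitution of halide by an aryloxide.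

That leaves several questions. How far apart are these atoms at the transition state, and what angle do they make? How far has each bond changed there? Which partner gives electrons? How high is the barrier, and where does the step finish?

Take the outer pictures for reference: the computation finds C5-Br3 at 1.96 Å at the path's reactant end and O1-C5 at 1.44 Å at the product end. Between them, the computed structure has lengths of 2.03 Å for O1-C5 and 2.36 Å for C5-Br3 at the transition state, with O1-C5-Br3 at 178° at the saddle.

To measure how far the bonds have changed, note that GFN2-xTB gave charges and Wiberg bond orders. On that scale we read an O1-C5 bond order of 0.33 at the saddle beside a C5-Br3 bond order of 0.58. The ring bond to O1 deserves a look too, and the computed structure gives a C8-O1 bond order of 1.38.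

Which partner gives electrons? In the calculation, the substrate has given up charge at the saddle point, and the bromomethane has taken up charge at the transition state.

Now for the energies. Coordinates and energies come from OrbMol v2, a neural network potential. Keep in mind that gas-phase free energy (1 atm, 298 K, Grimme's treatment of low modes) is meant, measured from the separated molecules, if nothing else is said. For the climb, the computation shows a barrier of 15.4 kcal/mol. And where does the step finish? It closes with a 5.4 kcal/mol reaction energy between the separate, relaxed molecules of both sides. The path was traced from a single initial conformer. The potential imitates ωB97M-V/def2-TZVPD. In a polar solvent, which stabilises the halide ion, such an alkylation as a rule runs downhill; the uphill reaction energy holds for the gas phase.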